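How high is the barrier when this amide turns about its central bond? Let us put the drawing on the board: `c1([C@@H:2]([C:3]([NH:4][c:1]2[cH:7]c(Cl)ccc2Cl)=[O:5])OCC)ccnc2c1cccc2`. We see the carbonyl carbon C3 bonded to O5, to N4 and to C2. C2 carries an ethoxy group and a quinoline ring, while N4 carries H4 and, through C1, a dichlorophenyl ring. We read the moving part as C3-N4. The motion is a rotation around the carbon-nitrogen bond in an N-aryl amide. Start and end are drawn alike, with no bond made or broken. The side of O5 is held by H4 in the starting form and by C1 in the final form. The origin of coordinates and energies is a neural network potential, OrbMol v2.

The forecaster had the drawing, the type of step and a note on the start, and no number. It reasoned that turning about C3-N4 had to break the overlap between the lone pair on N4 and the carbonyl. It took the start for the less favoured cis arrangement, with the aryl ring beside the crowded carbon C2 and twisted out of plane, and it took the end for the ordinary trans arrangement, where the ring could lie flat with the hydrogen on C7 touching O5. It judged that weak contacts from H4 to the ethoxy oxygen and the ortho chlorine added to that intrinsic preference, and it placed the end well below the start. For the barrier it began from an ordinary secondary amide and reduced the figure three ways: the aryl ring competed for the lone pair, though the forecaster thought the chlorines partly offset this (probably a mistake, since they withdraw electrons overall and should strengthen that competition), the strained start was already raised, and the neighbours on C2 found relief at the perpendicular saddle. At that saddle it pictured a pyramidalised nitrogen and a bond gone almost single.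

Now we turn to what the calculation gives. Gas-phase electronic energy is meant, counted from the first minimum. The calculation returns a saddle point 11.6 kcal/mol above the start. A single starting conformer lies behind the barrier. The guess of 13.0 kcal/mol for the barrier proved 1.4 kcal/mol too high. The board also carries a barrier of 13.6 kcal/mol for the way back. The end lies 2.0 kcal/mol below the start. The guess of -6.0 kcal/mol for the end minus the start ended up 4.0 kcal/mol too low.

Now we look at the geometry. At the top of the barrier C3-N4 measures 1.44 Å; it is 1.37 Å in the starting form and 1.37 Å in the final form. On the axis at the saddle point the forecaster offered 1.43 Å, which is 0.01 Å too short. The torsion O5-C3-N4-H4 reads 98° at the top of the barrier, against about -5° in the starting form and about 180° in the final form. The dihedral angle O5-C3-N4-C1 reads -120° at the top of the barrier, against about 180° in the starting form and about 0° in the final form. At the top of the barrier both groups on N4 lean away from O5, one on each face of the carbonyl plane. What does N4 do? At the top of the barrier the sum of the three bond angles at N4 comes to about 350°; it is 360° in the starting form and 360° in the final form. And what of the aryl ring? The group joined through N4-C1 turns as well, and the departure from flat about N4-C1 runs from about 80° through about 45° at the top of the barrier to about 15°. In the starting form C3-C2 is 1.55 Å, at the top of the barrier 1.54 Å, in the final form 1.55 Å. OrbMol v2 approximates ωB97M-V in def2-TZVPD. One last note stays on the board. Just one of the two ways over the top was followed.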